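Let us put the step on the board and read it from left to right before anyone reaches for a number: `C[S:4]Cc1ccco1.CO[CH2:7][Br:8]>>CO[CH2:7][S@@+:4](C)Cc1ccco1.[Br-:8]`. Seeing these structures, the forecaster judged the oxygen beside C7 to be the decisive feature. As drawn, from left to right, this step is a bimolecular alkylation of a sulfide by an alkyl halide to a sulfonium salt. Partner A is `C[S:4]Cc1ccco1`, which bears S4, and partner B is `CO[CH2:7][Br:8]`, which bears C7 and Br8.

We take our time over the drawing. S4 carries a methyl group and a methylene group that leads to the furan ring. C7 stands between the methoxy oxygen and Br8, and it keeps its two hydrogens from left to right. The new bond is S4-C7, and C7-Br8 is lost. S4 comes out with three carbon neighbours and a formal positive charge, and Br8 leaves as bromide. The left side is neutral, while on the right stand a cation and an anion. Nothing in the furan ring changes as drawn.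

The forecaster reasoned that a lone pair on the oxygen would support positive charge developing at C7. The forecaster judged the carbon that bears Br8 to be a very reactive target for sulfur. It reasoned that a sulfide should attack such a carbon readily, and that the barrier should be low. The forecaster assumed the furan ring to be a spectator. The forecaster argued that a polar continuum should ease the separation of charge along the path, and that the barrier should come down further for it.

The forecaster pictured a transition state with much charge on C7 and with both partial bonds long. It reasoned that the carbon-bromine bond should be well stretched, and that the sulfur-carbon bond should still be long too. It concluded that the transition state would be central, with the two partial bonds comparably extended.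

What do we ask of the calculation? We ask for the two lengths, then the look of the saddle point, then the height of the climb. Along the path the bonds change in one stage.

We begin at the bond that is lost. Here the calculation has C7-Br8 measuring 2.08 Å at the reactant end of the path and C7-Br8 measuring 2.77 Å at the transition state. The forecast of 2.60 Å for C7-Br8 was 0.17 Å too short.

Now the bond that is made. The optimised structures carry S4-C7 measuring 1.90 Å at the product end of the path and S4-C7 measuring 2.68 Å at the transition state. For this distance, the forecast of 2.50 Å for S4-C7 was 0.18 Å too short.

How far has each bond come at the saddle point? For that question we need a measure of bonding. By bond order is meant the Wiberg bond order in the IAO basis, by charge the IAO charge, at B3LYP-D3(BJ)/ma-def2-SVP (with p functions on hydrogen). We write down a bond order of 0.25 for S4-C7 at the transition state and a bond order of 0.26 for C7-Br8. S4-C7 has covered 28% of the way to its product bond order, and C7-Br8 has covered 70% of the way to its product bond order. The two forming and breaking bonds have made 49% of their change in bond order on average. As for the place of the saddle point on the path, the blind forecast that the transition state would be central holds: the saddle point is central.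

We wipe a corner of the board and turn from shape to energy. The level is ωB97M-V/def2-TZVP//B3LYP-D3(BJ)/ma-def2-SVP (with p functions on hydrogen) in a conductor-like polarizable continuum model of acetonitrile and the energies are given in electronic energy, unless something else is named; a barrier is counted from the complex of the two partners; the geometries were optimised in that medium too.

How far apart do the orbitals of the two molecules lie? We begin with the frontier levels. Partner A has the HOMO of partner A at -6.2 eV at B3LYP-D3(BJ)/ma-def2-SVP (with p functions on hydrogen) and the LUMO of partner A at -0.5 eV at B3LYP-D3(BJ)/ma-def2-SVP (with p functions on hydrogen). Partner B has the HOMO of partner B at -7.7 eV at B3LYP-D3(BJ)/ma-def2-SVP (with p functions on hydrogen) and the LUMO of partner B at -0.9 eV at B3LYP-D3(BJ)/ma-def2-SVP (with p functions on hydrogen). Set side by side, the gap from the HOMO of partner A to the LUMO of partner B at B3LYP-D3(BJ)/ma-def2-SVP (with p functions on hydrogen), 5.3 eV, is smaller than the gap from the HOMO of partner B to the LUMO of partner A at B3LYP-D3(BJ)/ma-def2-SVP (with p functions on hydrogen), 7.2 eV.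

Which way does the charge go? Between the two molecules, partner A has given up 0.21 e of charge at the transition state, and partner B has taken up 0.21 e of charge at the transition state.

What does it cost to bend each molecule into its saddle-point shape? The electronic distortion energy of partner A at B3LYP-D3(BJ)/ma-def2-SVP (with p functions on hydrogen) in a conductor-like polarizable continuum model of acetonitrile, 0.9 kcal/mol, is smaller than that of partner B, 11.9 kcal/mol. And what do the two distorted molecules give back to each other? Here we write an electronic interaction energy of -10.3 kcal/mol between the two distorted partners at the transition state at B3LYP-D3(BJ)/ma-def2-SVP (with p functions on hydrogen) in a conductor-like polarizable continuum model of acetonitrile.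

Where do the two ends of the path lie? For the whole step we have a reaction energy in electronic energy between the minima at the two ends of the path at ωB97M-V/def2-TZVP//B3LYP-D3(BJ)/ma-def2-SVP (with p functions on hydrogen) in a conductor-like polarizable continuum model of acetonitrile that comes to -5.1 kcal/mol.

Last on the board is the climb itself, and two figures go up. One is a 2.4 kcal/mol barrier in electronic energy above the separated molecules at B3LYP-D3(BJ)/ma-def2-SVP (with p functions on hydrogen) in a conductor-like polarizable continuum model of acetonitrile. The other is a 10.6 kcal/mol barrier in electronic energy above the complex of the two partners at ωB97M-V/def2-TZVP//B3LYP-D3(BJ)/ma-def2-SVP (with p functions on hydrogen) in a conductor-like polarizable continuum model of acetonitrile. The blind forecast of 9.0 kcal/mol for the barrier in electronic energy above the complex of the two partners at ωB97M-V/def2-TZVP//B3LYP-D3(BJ)/ma-def2-SVP (with p functions on hydrogen) in a conductor-like polarizable continuum model of acetonitrile was 1.6 kcal/mol too low, which counts as a hit.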